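`COC[C:6]1([C:9](=O)[N:1]=[N+:4]=[N-:7])CC1`

C6, a member of a cyclopropane ring, bears a methoxymethyl group and the carbonyl carbon C9 of an acyl azide, and C9 bears N1 of the azide chain. As drawn, the step reads `COC[C:6]1([C:9](=O)[N:1]=[N+:4]=[N-:7])CC1>>COC[C:6]1([N:1]=[C:9]=O)CC1.[N:4]#[N:7]`. The step drawn here, read from left to right, is a Curtius rearrangement. The reactant, `COC[C:6]1([C:9](=O)[N:1]=[N+:4]=[N-:7])CC1`, is one molecule, and its azide chain runs from N1 through N4 to N7, with a formal positive charge on N4 and a formal negative charge on N7. N1 is singly bonded to C9 and doubly bonded to N4, and C9 carries a doubly bonded oxygen. The product side holds two separate molecules. One is the isocyanate `COC[C:6]1([N:1]=[C:9]=O)CC1`, in which C6 is bonded directly to N1 and C9 is doubly bonded to both N1 and the oxygen. The other is dinitrogen, `[N:4]#[N:7]`, built from N4 and N7 alone, which are joined by a triple bond. The new bond is C6-N1, which links the ring carbon to nitrogen. C6-C9 is lost, which detaches the carbonyl carbon from the ring. N1-N4 breaks, which separates the N4 and N7 pair from the organic product. C9-N1 rises to a double bond. Electronic energies in the gas phase are used throughout; one set of geometries, optimised at B3LYP-D3(BJ)/def2-SVP, serves both levels; a reaction energy is the difference between the separate, relaxed molecules of the two sides. This step's reaction energy is -41.7 kcal/mol at B3LYP-D3(BJ)/def2-SVP and -47.0 kcal/mol at B3LYP-D3(BJ)/def2-TZVP; that is a shift of -5.3 kcal/mol. Among the 224 steps counted for this class, the median shift is -4.8 kcal/mol and eight of ten fall between -5.4 kcal/mol and -4.5 kcal/mol; this step is among those counted and lies inside that span. With a further step of this class in hand, take 4.8 kcal/mol off the value at B3LYP-D3(BJ)/def2-SVP, and the result estimates that step's reaction energy at B3LYP-D3(BJ)/def2-TZVP, with a margin of 0.6 kcal/mol, as far as that span reaches from the median; the margin is on the shift between the two levels alone, not on how accurate either level is. Worked on this step, -41.7 kcal/mol less 4.8 kcal/mol makes -46.5 kcal/mol, where B3LYP-D3(BJ)/def2-TZVP gives -47.0 kcal/mol, 0.5 kcal/mol away, inside the margin.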